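Two isopropyl groups, a hydrogen and an oxygen sit on the nitrogen of the reactant, in the reaction as drawn: `CC(C)[NH+:9]([O-:8])[CH:1](C)C>>CC(C)[NH:9][O:8][CH:1](C)C`.

Sorted by what happens to the bonds, this step stands with steps that start from one molecule, from a public data set, recomputed at one level, in which likewise a carbon-oxygen bond forms and a carbon-nitrogen bond breaks. For the class it counts which bonds change and which of them share an atom, nothing else in the molecule; no member has more than 10 non-hydrogen atoms.

What is the starting molecule? It is the amine oxide of diisopropylamine, a single molecule that is neutral overall and carries two formal charges: a positive one on N9 and a negative one on O8. O8 is bonded to N9 alone and bears no hydrogen.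

What sits at the carbon that reacts? C1 is the central carbon of one isopropyl group. It bears two methyl groups and a hydrogen, and its bond to N9 is its one bond to a heteroatom in the reactant.

Which bonds change? C1-N9 breaks and C1-O8 forms. Both bonds share C1, and N9 and O8, the atoms at their other ends, are neighbours in the drawing.

What is new in the product? It is an alkoxyamine with no formal charges. The new C1-O8 bond gives O8 an isopropyl group, and N9 now bears the hydrogen, the second isopropyl group and O8.

The two barriers told here count from the minimum at the reactant end of the path; in this class one molecule passes through the saddle point; all at B3LYP-D3(BJ)/def2-SVP in the gas phase, the geometries and harmonic frequencies too. At absolute zero the vibrations still hold energy, the zero-point energy; its change up to the saddle point corrects the electronic barrier. In electronic energy the barrier is 54.9 kcal/mol, with zero-point energy 52.4 kcal/mol: this step's correction comes to -2.5 kcal/mol. Among 137 steps of this class the correction runs from -2.7 kcal/mol to -0.9 kcal/mol in four cases of five, with -2.1 kcal/mol as its median; the step told here lies inside that range. The rule to carry over: electronic barrier less 2.1 kcal/mol gives the barrier with zero-point energy, within 1.2 kcal/mol for at least four in five counted steps. Tried on this step: 54.9 kcal/mol with 2.1 kcal/mol taken off comes to 52.8 kcal/mol; the calculation gives 52.4 kcal/mol: 0.4 kcal/mol off, inside the margin.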